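`[CH:8]#[N+:6][S-:4].C[C:1](C)=[CH:5]c1ccccc1F`

Swap the cyanomethyl group on C5 for a 2-fluorophenyl group: what happens to the barrier and to the transition state?

Let us begin with what stays the same in both reactions. The partner `C#[N+][S-]` is identical in both, and the alkene carbon C1 carries two methyl groups in both. Here is the 2-fluorophenyl reaction with its reacting atoms labelled: `[CH:8]#[N+:6][S-:4].C[C:1](C)=[CH:5]c1ccccc1F>>C[C:1]1(C)[CH:8]=[N:6][S:4][C@@H:5]1c1ccccc1F`. The cyanomethyl reaction is drawn the same way: `[CH:8]#[N+:6][S-:4].C[C:1](C)=[CH:5]CC#N>>C[C:1]1(C)[CH:8]=[N:6][S:4][C@@H:5]1CC#N`. Call each reaction a member, named after its group.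

In each member two bonds form: C8 of the partner joins C1, and S4 joins C5. C1-C5 drops to a single bond, and C8-N6 drops from a triple to a double bond. The one thing that differs is the group on C5. C5 gains a bond in the reaction, and this places the change directly on a reacting atom, with C1 as its neighbour.

Two questions are open. How high is the barrier in each member? And at each transition state, how long are the new bond on C5 and the new bond on C1?

For the energies, the level is ωB97M-V/def2-TZVP//B3LYP-D3(BJ)/def2-SVP in the gas phase and the energies are given in electronic energy, unless something else is named; a barrier is counted from the separated molecules. Now the two members side by side: from the cyanomethyl member to the 2-fluorophenyl member the barrier in electronic energy above the separated molecules at ωB97M-V/def2-TZVP//B3LYP-D3(BJ)/def2-SVP in the gas phase goes up by 1.4 kcal/mol, from 10.6 kcal/mol to 12.0 kcal/mol.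

Turn to the transition states. Begin with S4-C5, the new bond that ends on the changed atom. S4-C5 at the transition state of the cyanomethyl member, 2.83 Å, is shorter than that bond at the transition state of the 2-fluorophenyl member, 2.96 Å.

Next comes C8-C1, the new bond on the neighbour of C5. The cyanomethyl transition state has 2.21 Å for C8-C1 and 2.83 Å for S4-C5 at the transition state of the cyanomethyl member. For comparison, the 2-fluorophenyl transition state has 2.19 Å for C8-C1 and 2.96 Å for S4-C5 at the transition state of the 2-fluorophenyl member.

How far has each bond moved on its way? For this we need a scale: the bond orders are of Wiberg's kind, in the IAO basis, at B3LYP-D3(BJ)/def2-SVP. On that scale, and for the C8-C1 distance, the two members are about the same in the C8-C1 distance, the share of its change in bond order that C8-C1 has made and the share of its change in bond order that S4-C5 has made, all at the transition state. Seen along the whole path, the transition state is early in both members.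

Where does each step end? Both end in a ring that holds C1, C8, N6, S4 and C5: `CC1(C)C=NS[C@@H]1c1ccccc1F` for the 2-fluorophenyl member and `CC1(C)C=NS[C@@H]1CC#N` for the cyanomethyl member. Set the two end points beside each other: the reaction energy in electronic energy between the separate, relaxed molecules of the two sides at ωB97M-V/def2-TZVP//B3LYP-D3(BJ)/def2-SVP in the gas phase for the cyanomethyl member, -52.1 kcal/mol, and that for the 2-fluorophenyl member, -51.8 kcal/mol, are about the same.

Now back to the bond on the changed atom. Which S4-C5 distance goes with which barrier in this pair?

In this pair the lower barrier in electronic energy above the separated molecules at ωB97M-V/def2-TZVP//B3LYP-D3(BJ)/def2-SVP in the gas phase goes with the shorter S4-C5 distance at the transition state.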